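Let us start with what is drawn. In the azide `[N-:3]=[N+:4]=[N:5]c1ccc(C(F)(F)F)cc1` the nitrogen N5 carries the aryl ring, with the trifluoromethyl group at the opposite end of that ring, and N3 is the free terminus. In the alkyne `C[C:9]#[C:8]CC` the carbon C8 bears an ethyl group and C9 a methyl group. N5-C9 forms and N3-C8 forms, and the product `CCc1nnn(-c2ccc(C(F)(F)F)cc2)c1C` contains a ring of five atoms.

Before we look at any energy, we recall a blind forecast. The forecaster reasoned that an alkyne with two alkyl groups should be a sluggish partner. It thought that the trifluoromethyl group would help only slightly through the ring. The forecaster expected a climb at the upper end of what uncatalysed additions of this kind show. The forecaster argued that two new sigma bonds and an aromatic ring should repay the lost pi bonds, so a strongly exothermic step was expected.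

Now we need a convention: what follows is electronic energy at ωB97M-V/def2-TZVP on geometries from B3LYP-D3(BJ)/def2-SVP in the gas phase wherever nothing else is named, with each barrier counted from the separated molecules. For the climb itself we get a barrier of 20.3 kcal/mol in electronic energy above the separated molecules at ωB97M-V/def2-TZVP//B3LYP-D3(BJ)/def2-SVP in the gas phase. On that height, the blind forecast of 27.0 kcal/mol for the barrier in electronic energy above the separated molecules at ωB97M-V/def2-TZVP//B3LYP-D3(BJ)/def2-SVP in the gas phase was 6.7 kcal/mol too high. The blind forecast of -55.0 kcal/mol for the reaction energy in electronic energy between the separate, relaxed molecules of the two sides at ωB97M-V/def2-TZVP//B3LYP-D3(BJ)/def2-SVP in the gas phase was 14.5 kcal/mol too high.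

Next we walk through the kinds of energy. With vibrations at rest included, going from electronic energy to electronic energy with zero-point energy at B3LYP-D3(BJ)/def2-SVP in the gas phase moves the barrier, counted from the separated molecules, by 0.7 kcal/mol, which counts as about the same. One step on, going from electronic energy to enthalpy at B3LYP-D3(BJ)/def2-SVP in the gas phase moves the barrier, counted from the separated molecules, by 0.3 kcal/mol, which counts as about the same. Then comes the free energy: going from electronic energy to free energy (harmonic, 1 atm) at B3LYP-D3(BJ)/def2-SVP in the gas phase raises the barrier, counted from the separated molecules, by 13.8 kcal/mol. The treatment after Grimme lets each vibration's entropy lie between that of a harmonic oscillator and that of a free rotor, nearer the rotor the softer the vibration, while zero-point energy and enthalpy stay harmonic. With it, and at the other standard state, we write down a barrier of 33.1 kcal/mol in free energy (low modes after Grimme, 1 M) above the separated molecules at ωB97M-V/def2-TZVP//B3LYP-D3(BJ)/def2-SVP in the gas phase.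

What remains is the zero of the count. The two partners form a complex, and from there the calculation yields a barrier of 26.2 kcal/mol in electronic energy above the complex of the two partners at ωB97M-V/def2-TZVP//B3LYP-D3(BJ)/def2-SVP in the gas phase. On the geometry level itself, counted from the complex of the two partners the barrier in electronic energy at B3LYP-D3(BJ)/def2-SVP in the gas phase is 7.3 kcal/mol higher than counted from the separated molecules. Keep basis-set superposition in mind: with a double-zeta basis, partners that sit close use each other's basis functions, so the complex and the saddle point both come out a few kcal/mol too low relative to the separated molecules.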